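`CO[B:5](OC)[C@H:2]1[CH:3]=[CH:8][C:9](Cl)=[CH:1]1`

We have two bonds to settle on this board: B5-C3 forms and B5-C2 breaks, in the step `CO[B:5](OC)[C@H:2]1[CH:3]=[CH:8][C:9](Cl)=[CH:1]1>>CO[B:5](OC)[C@@H:3]1[CH:2]=[CH:1][C:9](Cl)=[CH:8]1`. Let us read the drawing from left to right. The ring has five carbons, C2, C3, C8, C9 and C1, and the chlorine is bonded to C9 on both sides of the arrow. On the left, B5 is bonded to C2, and the ring double bonds are C3-C8 and C9-C1. On the right, B5 is bonded to C3, and the ring double bonds are C2-C1 and C8-C9. B5 keeps its two methoxy groups throughout. Each of the atoms C1, C2, C3 and C8 carries one hydrogen on both sides of the arrow. On the left, C2 is the ring carbon with four single bonds; on the right, C3 has that role. So C2-C1 rises to a double bond, C8-C9 rises to a double bond, C3-C8 drops to a single bond and C9-C1 drops to a single bond. C2 and C3 are neighbours in the ring, so B5 moves to the next ring atom.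

As drawn, from left to right, this step is a [1,5]-sigmatropic shift of a boryl group around a cyclopentadiene ring. The two sides of this step are mirror images of one molecule, which a drawing without stereo marks does not show: the step is degenerate.

Two conventions go on the board now. Unless something else is named, barriers are counted from the minimum at the reactant end of the path and given in electronic energy, in the gas phase, at B3LYP-D3(BJ)/def2-SVP. Bond orders are Wiberg bond orders in the IAO basis and charges are IAO charges.

We take the path from the left-hand structure to the right-hand one, and we ask what each point tells us. We walk it with three atoms in view: B5, its old partner C2 and its new partner C3. Once 24% of the stretch of the path in which the bonds change lies behind, the electronic energy at B3LYP-D3(BJ)/def2-SVP in the gas phase has come to 6.8 kcal/mol above the minimum at the reactant end of the path; B5-C3 measures 2.13 Å (bond order 0.16), B5-C2 measures 1.64 Å (0.79).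

Where does the transition state lie? The transition state comes at 50% of the stretch of the path in which the bonds change. And how do we class that transition state, going by the bonds B5-C3 and B5-C2? Early or late is judged here by the bond orders: on average the two forming and breaking bonds have come 50% of their way at the transition state (early under 40%, late over 60%), which makes it central; the place on the way, in per cent of the stretch, is a second measure.

How high is that transition state? The calculation gives a barrier that comes to 14.3 kcal/mol above the minimum at the reactant end of the path, in electronic energy at B3LYP-D3(BJ)/def2-SVP in the gas phase. Beside it stands a barrier that comes to 14.7 kcal/mol above the minimum at the reactant end of the path, in electronic energy at ωB97M-V/def2-TZVP//B3LYP-D3(BJ)/def2-SVP in the gas phase.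

We stay with the same three atoms, B5, C2 and C3, on the other side of the transition state. Once 75% of the stretch of the path in which the bonds change lies behind, the electronic energy at B3LYP-D3(BJ)/def2-SVP in the gas phase has come to 6.9 kcal/mol above the minimum at the reactant end of the path; B5-C3 measures 1.64 Å (bond order 0.79), B5-C2 measures 2.13 Å (0.16). From the point at 75% of that stretch the energy has 6.9 kcal/mol yet to fall to the minimum at the product end of the path. The calculation finds a 0.0 kcal/mol reaction energy between the minima at the two ends of the path, in electronic energy at B3LYP-D3(BJ)/def2-SVP in the gas phase.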